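Look at what hangs on the reacting atoms in `C/[CH:8]=[CH:4]\[N:1](O)[CH:2]=O`. N1 carries three things: a hydroxyl group, the formyl carbon C2 and the alkene carbon C4. C4 is double-bonded to C8, and C8 bears a methyl group. In `C[CH:8]([CH:2]=O)/[CH:4]=[N:1]\O` the formyl group has moved. C2 now sits on C8, beside the methyl group, and N1 keeps its hydroxyl group as part of an oxime. Reading the two drawings side by side, C2-C8 forms and N1-C2 breaks. N1-C4 rises to a double bond and C4-C8 drops to a single bond. The formyl group has to travel across the unit made of N1, C4 and C8, so the reacting atoms N1, C2, C8 and C4 make a ring of four atoms at the transition state.

What would one expect from the drawings alone? The forecaster pictured an internal acyl transfer in which the lone pair on nitrogen should push through C4 and make C8 a nucleophile toward C2. The forecaster reasoned that C8 must attack the carbonyl carbon before that carbon can let go of nitrogen, so the new carbon-carbon bond should run ahead of the cleavage. It reasoned that both changes would still belong to one event, with no intermediate on the way. The forecaster thought that the four-membered geometry would force progress in both bonds, so the top of the path should lie in the middle. The forecaster argued that a four-centred acyl shift would be costly and that the enamine carbon should be only a middling nucleophile, and it guessed its barrier from that.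

Now the walk along the path. Two conventions come in here: the level is B3LYP-D3(BJ)/def2-SVP in the gas phase and the energies are given in electronic energy, unless something else is named; a barrier is counted from the minimum at the reactant end of the path, and the bond orders are of Wiberg's kind, in the IAO basis. The thing to watch on the reactant side is the formyl carbon and its two partners, N1 and C8: 24% into the stretch of the path in which the bonds change, the electronic energy at B3LYP-D3(BJ)/def2-SVP in the gas phase stands at 42.9 kcal/mol above the minimum at the reactant end of the path; C2-C8 is 2.59 Å long (bond order 0.07), N1-C2 is 1.66 Å long (0.76).

Where does the top of the hill lie? The transition state comes at 53% of the stretch of the path in which the bonds change. On its placement, the blind forecast that the transition state would be central holds: judged by how far the bond changes have come, the transition state is central. The climb itself comes out as a barrier in electronic energy above the minimum at the reactant end of the path at B3LYP-D3(BJ)/def2-SVP in the gas phase that comes to 61.5 kcal/mol. A second functional on the same geometries gives a barrier in electronic energy above the minimum at the reactant end of the path at ωB97M-V/def2-TZVP//B3LYP-D3(BJ)/def2-SVP in the gas phase that comes to 61.3 kcal/mol. As for the height, the blind forecast of 35.0 kcal/mol for the barrier in electronic energy above the minimum at the reactant end of the path at B3LYP-D3(BJ)/def2-SVP in the gas phase was 26.5 kcal/mol too low.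

Beyond the top, look again at the same carbon and the same two partners: 74% into the stretch of the path in which the bonds change, the electronic energy at B3LYP-D3(BJ)/def2-SVP in the gas phase stands at 51.3 kcal/mol above the minimum at the reactant end of the path; C2-C8 is 1.99 Å long (bond order 0.57), N1-C2 is 2.33 Å long (0.14).

Which of the two bonds does its changing where on the path? For the bond to nitrogen, N1-C2 is half changed at 36% of the stretch of the path in which the bonds change, and for the bond to carbon, C2-C8 is half changed at 69% of that stretch. The blind forecast that C2-C8 would change before N1-C2 along the path does not hold: along the path C2-C8 lags behind N1-C2. Concerning the number of stages, the forecast that the path would run in one stage holds: the path has a single stage.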